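Which bonds have to be made and broken, and between which labelled atoms, in `CSc1ccc([N:7]=[N+:6]=[N-:2])cc1.C/[CH:1]=[CH:4]\C=O>>CSc1ccc([N:7]2[N:6]=[N:2][C@H:4](C=O)[C@@H:1]2C)cc1`?

The step drawn here, read from left to right, is a 1,3-dipolar cycloaddition of an azide to an alkene. Two bonds form, N7-C1 and N2-C4. N7-N6 drops to a single bond, and C1-C4 drops to a single bond. The drawn structures show no bond that breaks. Take the azide: N7 is the nitrogen bonded to a benzene ring, and that ring carries a methylthio group at the para position. N6, in the middle of the chain of three nitrogens, has a formal positive charge, and N2, at its end, has a formal negative charge. The other molecule is an unsaturated aldehyde with a chain of four carbons. C1 carries a methyl group and one hydrogen, C4 carries the aldehyde group and one hydrogen, and the methyl and aldehyde groups stand on the same side of the double bond. In the product, N7, N6, N2, C4 and C1 make up a five-membered ring with one double bond, between N6 and N2, and the molecule has no formal charges. C1 and C4 are stereocentres there, each drawn with a defined configuration. At the transition state the aldehyde group on C4 is s-cis, its oxygen on the same side of its bond to C4 as the double bond C1-C4. The geometries are those optimised in the gas phase, and a solvent model enters by single-point energies on them; as its zero a barrier has the separated molecules; every barrier here is an electronic energy at B3LYP-D3(BJ)/def2-SVP. The barrier of this step is 11.5 kcal/mol in a conductor-like polarizable continuum model of acetonitrile, 10.5 kcal/mol in the SMD (solvation model based on density) continuum model of acetonitrile; the shift with the change of model is -1.0 kcal/mol. With 647 steps of this class counted, the same change of model shifts the barrier by -1.4 kcal/mol in the median, and by -1.7 kcal/mol to -1.0 kcal/mol in eight of ten; this step is one of the counted; it lies at the upper edge of that span. Turning to a further step of this class, take 1.4 kcal/mol off its barrier in the conductor-like model of acetonitrile to estimate the one in the SMD model of acetonitrile, plus or minus 0.4 kcal/mol, the farthest that the span runs from its median; the margin takes up the spread of the shift: how near a continuum model comes to a real solvent is another matter. Carried out on this step, the rule gives 11.5 kcal/mol less 1.4 kcal/mol, that is 10.1 kcal/mol; the barrier computed in the SMD model of acetonitrile is 10.5 kcal/mol, so that 0.4 kcal/mol lies between the two, inside the margin; without the 1.4 kcal/mol of the rule the gap is 1.0 kcal/mol.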